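`CC(C)(C)[C:3](/[CH:9]=[N:5]/C)=[CH:2]/[O:1][C:4](C)=O`

Here are the two bonds at stake, N5-C4 to be made and O1-C4 to be broken, in this reaction: `CC(C)(C)[C:3](/[CH:9]=[N:5]/C)=[CH:2]/[O:1][C:4](C)=O>>CC(C)(C)/[C:3](=[CH:9]/[N:5](C)[C:4](C)=O)[CH:2]=[O:1]`. As drawn, from left to right, this step is a 1,5-shift of an acyl group from oxygen to nitrogen. What are you looking at on the left? Take C3 as your anchor. It carries three things: a tert-butyl group, the imine carbon C9, and C2, which it holds through a double bond. C9 bears one hydrogen and is double-bonded to N5, and N5 carries a methyl group. C2 bears one hydrogen and is joined by a single bond to O1. O1 in turn is bonded to C4, the carbonyl carbon of an acetyl group, so this end of the molecule is an enol acetate. You therefore have an imine and an enol ester on the same carbon, C3.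

What has to happen along the chain of atoms from O1 to N5? O1-C4 breaks and N5-C4 forms, and the acetyl group now stands on nitrogen. That is one bond made and one broken, and four more bonds change their order. C2-O1 rises to a double bond, and C3-C2 drops to a single bond. C9-C3 rises to a double bond, and N5-C9 drops to a single bond. And what is new in the product? N5 is now an amide nitrogen, bearing the methyl group, the acetyl group and C9. C2 and O1 form an aldehyde group, and C3 keeps its tert-butyl group. Both barriers are electronic energies in the gas phase, counted from the reactant at its lowest located minimum, on geometries from B3LYP-D3(BJ)/def2-SVP. 16.5 kcal/mol at B3LYP/def2-SVP, 14.0 kcal/mol at B3LYP-D3(BJ)/def2-SVP: this step's barrier moves by -2.5 kcal/mol between the two. Eight of ten of the 96 steps of its class computed alike show a move between -4.8 kcal/mol and -0.6 kcal/mol, with a median of -2.5 kcal/mol: this step lies inside that span. What to allow for on a next step of this class computed alike: 2.3 kcal/mol around the barrier at B3LYP/def2-SVP with the class's median added, as in eight of ten or more of these steps. For this step the sum is 14.0 kcal/mol and the barrier at B3LYP-D3(BJ)/def2-SVP 14.0 kcal/mol: 0.0 kcal/mol apart, within the allowance; taken as it is, the barrier at B3LYP/def2-SVP misses that at B3LYP-D3(BJ)/def2-SVP by 2.5 kcal/mol; this step is one of the 96 steps counted.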